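A: Two bonds change in `C1[C@]2(C(=CC[N:1](C2)[C@H](CCC=C(C)C)C)C(C)(C)[C@@H](O)C1)C.[CH3:3][Cl:6]>>CC(C)=CCC[C@H](C)[N@@+:1]1([CH3:3])CC=C2C(C)(C)[C@@H](O)CC[C@]2(C)C1.[Cl-:6]`: N1-C3 forms and C3-Cl6 breaks. The drawing shows a halide displacement at carbon by a tertiary amine.

B: What else differs between the two sides?

A: In the reactant N1 is a neutral ring nitrogen with three carbon neighbours. In the product it has four carbon neighbours and a formal positive charge, and Cl6 is a chloride anion. The hydroxyl group and both carbon-carbon double bonds are the same on both sides.

B: So two neutral molecules stand on the left, a cation and an anion on the right. How high is the barrier between them? And is that one number, or does it depend on the kind of energy and on where the count begins?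

A: For now, the zero is the separated molecules, in gas-phase electronic energy, where nothing else is named. Energies and coordinates were obtained with OrbMol v2, which is a neural network potential.

B: Then how high is the saddle point?

A: The computation yields a barrier of 25.9 kcal/mol, in electronic energy, above the separate molecules. The barrier is that of one starting conformer.

B: That is bare electronic energy. What does free energy do to it?

A: The barrier from the separated molecules rises by 13.3 kcal/mol as free energy (low modes treated after Grimme, 298 K, 1 atm) is used instead of electronic energy. The saddle point then stands at a barrier of 39.2 kcal/mol, in free energy, above the separate molecules.

B: What does the treatment of low modes after Grimme mean there?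

A: Each vibration's entropy is taken between that of an ideal oscillator and that of a free rotor, the softer the vibration the closer to the rotor, and only the entropy is treated this way.

B: Now the zero. Is there another one to count from?

A: Yes. A second count gives a barrier of 31.7 kcal/mol, in electronic energy, above the two partners' complex. Counting from the two partners' complex instead of the separate molecules puts 5.8 kcal/mol on the electronic barrier.

B: And free energy on that second count?

A: There the saddle point stands at a barrier of 34.6 kcal/mol, in free energy, above the complex of the two partners. The potential was built to copy ωB97M-V/def2-TZVPD.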